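`c1ccc([C:2]#[N+:4][S-:5])cc1.C/[CH:8]=[CH:6]/c1ccco1`

Take a look at the drawing with me, and start with the groups. C2 carries a phenyl ring and is bonded to N4, which bears the formal positive charge. N4 in turn is bonded to S5, which bears the formal negative charge. Now the other partner: C6 and C8 are joined by a double bond. C6 carries a furan ring, attached through the ring carbon next to the ring oxygen, and C8 carries a methyl group. Here is the whole step, written out for you: `c1ccc([C:2]#[N+:4][S-:5])cc1.C/[CH:8]=[CH:6]/c1ccco1>>C[C@H:8]1[S:5][N:4]=[C:2](c2ccccc2)[C@@H:6]1c1ccco1`

The step drawn here, read from left to right, is a 1,3-dipolar cycloaddition of a nitrile sulfide to an alkene.

What has to change? You can read that off the two sides. C2-C6 forms, S5-C8 forms, and those are the two new bonds. C6-C8 drops to a single bond. C2-N4 is drawn triple on the left and double on the right. The product as drawn holds a five-membered ring and carries no formal charges. Follow the atoms round that ring and you see that C2 keeps its phenyl ring and now sits next to C6, which keeps its furan ring. S5 stands between N4 and C8, and C8 keeps its methyl group.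

So much for the drawing. For the numbers, you need two conventions. The setting, unless another is named: electronic energy, B3LYP-D3(BJ)/def2-SVP, the gas phase, with a barrier measured from the complex of the two partners. Throughout, the bond orders are of Wiberg's kind, in the IAO basis.

Now walk along the path, and keep your eye on the two pairs of atoms that must meet. How far apart are C2 and C6, and S5 and C8, as the stretch opens? At 1% of the stretch of the path in which the bonds change, the electronic energy at B3LYP-D3(BJ)/def2-SVP in the gas phase is 8.4 kcal/mol above the complex of the two partners, with C2-C6 at 2.73 Å (bond order 0.03), S5-C8 at 2.91 Å (0.07).

Where does the transition state lie? The transition state comes at 42% of the stretch of the path in which the bonds change. Judged by how far the bond changes have come at the transition state, 33% on average (under 40% early, over 60% late), the transition state is early; the per cent of the stretch says where it lies on the way, which is another measure.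

And how high is it? The calculation gives a barrier of 16.8 kcal/mol above the complex of the two partners, in electronic energy at B3LYP-D3(BJ)/def2-SVP in the gas phase. Beside it stands a barrier of 18.0 kcal/mol above the complex of the two partners, in electronic energy at ωB97M-V/def2-TZVP//B3LYP-D3(BJ)/def2-SVP in the gas phase.

Along the path the bonds change in one stage.

What do C2-C6 and S5-C8 look like once you are past the saddle point? At 73% of the stretch of the path in which the bonds change, the electronic energy at B3LYP-D3(BJ)/def2-SVP in the gas phase is 3.4 kcal/mol above the complex of the two partners, with C2-C6 at 1.84 Å (bond order 0.73), S5-C8 at 2.30 Å (0.73). The path goes on beyond the point at 73% of that stretch: the energy there is still 31.2 kcal/mol above the minimum at the product end of the path. For the whole step, the calculation finds a -27.8 kcal/mol reaction energy between the minima at the two ends of the path, in electronic energy at B3LYP-D3(BJ)/def2-SVP in the gas phase. On the same geometries the more reliable ωB97M-V/def2-TZVP gives this step a reaction energy of -39.0 kcal/mol.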